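Which groups sit on the reacting atoms in `CC(=O)OC[C:1](=[O:7])[Si:5](C)(C)C>>CC(=O)OC[C:1][O:7][Si:5](C)(C)C`? On the left, C1 is a carbonyl carbon with three neighbours: O7 by a double bond, Si5 by a single bond, and a methylene carbon by a single bond. Si5 carries three methyl groups beside its bond to C1. O7 has C1 as its one neighbour. The methylene carbon next to C1 carries the ester oxygen of an acetate group, and it links that ester group to the reacting atoms. Neither side of the reaction contains a ring as drawn, and neither side carries a formal charge. Each molecule is a neutral open chain with a silicon atom at one site. The step drawn here, read from left to right, is a 1,2-shift of silicon from carbon to oxygen in an acylsilane.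

Which bonds change between the labelled atoms? Si5 and O7 have no bond between them in the reactant, and Si5-O7 forms as a new bond. Si5-C1 breaks. C1-O7 drops to a single bond. The count as drawn is one bond formed and one bond broken, with one further bond changing its order.

Which parts of the molecule stand apart from these changes? The three methyl groups stay on Si5, the methylene carbon stays on C1, and the acetate group keeps its carbonyl and its ester oxygen on both sides of the reaction.

What is new in the product? O7 now bears two single bonds, to C1 and to Si5, and C1 is left with two bonds, to O7 and to the methylene carbon.

Geometries from B3LYP-D3(BJ)/def2-SVP; on them electronic energies in the gas phase, barriers from the reactant at its lowest located minimum. 37.4 kcal/mol at B3LYP-D3(BJ)/def2-SVP, 34.3 kcal/mol at B3LYP-D3(BJ)/def2-TZVP: this step's barrier moves by -3.1 kcal/mol between the two. That move has a median of -3.6 kcal/mol in its class (41 steps computed alike) and runs from -3.9 kcal/mol to -3.2 kcal/mol in eight of ten: this step lies over the upper end of that span. Add the class's median to a barrier at B3LYP-D3(BJ)/def2-SVP: in eight of ten or more of these steps the sum lay within 0.4 kcal/mol of the barrier at B3LYP-D3(BJ)/def2-TZVP; on a next step of the class allow for as much. This step's own sum, 33.8 kcal/mol, misses its barrier at B3LYP-D3(BJ)/def2-TZVP by 0.5 kcal/mol: more than the allowance; with nothing added the two barriers lie 3.1 kcal/mol apart; this step is itself among the 41 steps counted.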